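In `CC(=O)O/[CH:6]=[CH:4]/[CH:5]=[CH2:1]` an acetoxy group sits on the terminal carbon C6, and the other terminus, C1, is a plain methylene end. In `O=[N+]([O-])[C:9]#[C:2]C(F)(F)F` each carbon of the triple bond carries one group: the nitro group stands on C9 and the trifluoromethyl group on C2. Two pairings of these four carbons are open, and they make different bonds. The meta path joins C1 to C9 and C6 to C2, `CC(=O)O/[CH:6]=[CH:4]/[CH:5]=[CH2:1].O=[N+]([O-])[C:9]#[C:2]C(F)(F)F>>CC(=O)O[C@@H:6]1[CH:4]=[CH:5][CH2:1][C:9]([N+](=O)[O-])=[C:2]1C(F)(F)F`. The ortho path joins C1 to C2 and C6 to C9, `CC(=O)O/[CH:6]=[CH:4]/[CH:5]=[CH2:1].O=[N+]([O-])[C:9]#[C:2]C(F)(F)F>>CC(=O)O[C@H:6]1[CH:4]=[CH:5][CH2:1][C:2](C(F)(F)F)=[C:9]1[N+](=O)[O-]`. Either way two new bonds form and a six-membered ring closes. Within the former diene chain, C5-C4 rises to a double bond, and C1-C5 and C4-C6 drop to single bonds, while the alkyne's C2-C9 drops from a triple to a double bond.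

From the structures the forecaster reasoned that lone pairs on the acetoxy oxygen would push density into the diene and make C1 its most nucleophilic carbon. On the alkyne the nitro group would be the stronger acceptor, and that would make C2 the most electrophilic carbon. A bond between C1 and C2 should then place the developing negative charge next to the nitro group, where it could spread out. The meta path would put that charge on C2, with only the inductive pull of the trifluoromethyl group to hold it. The forecaster expected that the ortho path would have the lower barrier, and it also guessed the size of the gap. What follows is electronic energy at ωB97M-V/def2-TZVP on geometries from B3LYP-D3(BJ)/def2-SVP in the gas phase, with each barrier counted from the separated molecules, wherever nothing else is named. Concerning the ordering of the two paths, the blind forecast that the ortho path would have the lower barrier holds: the barrier in electronic energy above the separated molecules at ωB97M-V/def2-TZVP//B3LYP-D3(BJ)/def2-SVP in the gas phase on the ortho path, 5.6 kcal/mol, is lower than that on the meta path, 7.5 kcal/mol. The blind forecast of 3.0 kcal/mol for the gap by which the ortho path would lie below the other, both barriers taken in electronic energy above the separated molecules at ωB97M-V/def2-TZVP//B3LYP-D3(BJ)/def2-SVP in the gas phase, came out 1.1 kcal/mol too large, which counts as a hit.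

Both paths pass through a transition state in which the reacting atoms form a ring of six atoms. The geometry of these saddle points comes next, and with it the charges. By bond order is meant the Wiberg bond order in the IAO basis, by charge the IAO charge, at B3LYP-D3(BJ)/def2-SVP. As to position along the path, the transition state is early in both paths. Across the meta ring, C6-C2 at the meta transition state, 2.57 Å, is longer than C1-C9, 2.28 Å. In the ortho ring, C6-C9 at the ortho transition state, 2.66 Å, is longer than C1-C2, 2.25 Å.

With barriers and geometries in hand, the two paths can be set against each other. The ortho path is favoured over the meta path, of the paths computed, and the barrier in electronic energy above the separated molecules at ωB97M-V/def2-TZVP//B3LYP-D3(BJ)/def2-SVP in the gas phase of the ortho path lies 1.9 kcal/mol below that of the meta path.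

What separates the two transition states? The diene termini are the place to begin. The two paths are about the same in the charge on C1 and the charge on C6, all at the transition state. The alkyne carbons come next. The meta ring shows C9 with a charge of 0.03 e at the meta transition state and C2 with a charge of -0.12 e. The ortho ring shows C9 with a charge of 0.01 e at the ortho transition state and C2 with a charge of -0.07 e. The two products carry the nitro and trifluoromethyl groups on swapped ring positions. The reaction energy in electronic energy between the separate, relaxed molecules of the two sides at ωB97M-V/def2-TZVP//B3LYP-D3(BJ)/def2-SVP in the gas phase on the meta path, -84.2 kcal/mol, and that on the ortho path, -84.4 kcal/mol, are about the same. As a last comparison, the barrier in electronic energy above the separated molecules at B3LYP-D3(BJ)/def2-SVP in the gas phase on the meta path, 1.3 kcal/mol, is higher than that on the ortho path, -1.7 kcal/mol.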